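`CN(C)C(=O)[CH:3]=[N+:8]=[N-:2].CO[C:9]#[CH:1]`

Can you walk me through what happens when this diazo compound meets this alkyne, and how high the barrier is?

Gladly. The bonds to make are C3-C9 and N2-C1, in the reaction `CN(C)C(=O)[CH:3]=[N+:8]=[N-:2].CO[C:9]#[CH:1]>>CO[C:9]1=[CH:1][N:2]=[N:8][C@@H:3]1C(=O)N(C)C`. No bond is drawn as breaking outright. Read the labels in the diazo compound: C3 carries a hydrogen and the dimethylamide group, N8 is the central nitrogen with its formal plus charge, and N2 is the terminal nitrogen with its formal minus charge. In the alkyne, C1 carries the hydrogen and C9 the methoxy group. C3-N8 is double in the diazo compound and drops to a single bond in the product. C9-C1 is a triple bond in the alkyne and a double bond in the product. The drawn product holds a five-membered ring, C3, C9, C1, N2 and N8 in turn, with the formal charges gone and C3 now a ring carbon with four single bonds.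

As drawn, from left to right, this step is a 1,3-dipolar cycloaddition of a diazo compound to an alkyne.

Three things stay open: where the transition state lies on the path, how high it stands, and how far the two new bonds have come there. For the energies, the level is B3LYP-D3(BJ)/def2-SVP in the gas phase, the energies are given in electronic energy and a barrier is counted from the complex of the two partners, unless something else is named. For the bonds, by bond order is meant the Wiberg bond order in the IAO basis. The path has a single stage.

Now watch the atom pairs C3 with C9 and N2 with C1: 25% of the way along the stretch of the path in which the bonds change, the electronic energy at B3LYP-D3(BJ)/def2-SVP in the gas phase lies 21.1 kcal/mol above the complex of the two partners; C3-C9 measures 2.27 Å (bond order 0.23), N2-C1 measures 2.39 Å (0.18). Where does the transition state lie? The transition state comes at 31% of the stretch of the path in which the bonds change. How high does it stand? The calculation gives a barrier of 21.7 kcal/mol at B3LYP-D3(BJ)/def2-SVP in the gas phase, in electronic energy, above the complex of the two partners. Beside it stands a barrier of 23.8 kcal/mol at ωB97M-V/def2-TZVP//B3LYP-D3(BJ)/def2-SVP in the gas phase, in electronic energy, above the complex of the two partners. How far have the two new bonds come at the transition state? At the transition state the two forming bonds stand, on average, at 27% of their change in bond order; under 40% counts as early and over 60% as late, so it is early; the per cent of the stretch measures something else, the place on the way. At that saddle point the reacting atoms form a ring of five atoms, and the arrangement is s-cis: the oxygen of the carbonyl group on C3 stands on the same side of its bond to C3 as the double bond C3-N8.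

Now turn to C3-C9 and N2-C1 once more: 73% of the way along the stretch of the path in which the bonds change, the electronic energy at B3LYP-D3(BJ)/def2-SVP in the gas phase lies 11.0 kcal/mol below the complex of the two partners; C3-C9 measures 1.67 Å (bond order 0.88), N2-C1 measures 1.91 Å (0.78). Note that at 73% of that stretch the path is not yet at its end: the energy there lies 35.4 kcal/mol above the minimum at the product end of the path. For the whole step the calculation gives a reaction energy of -46.4 kcal/mol at B3LYP-D3(BJ)/def2-SVP in the gas phase, in electronic energy, between the minima at the two ends of the path.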